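Both paths start from one and the same structure, `[Cl:5][C:1][CH2:6]c1ccncc1`, and both end in an alkene that carries chlorine on one carbon and a pyridine ring on the other. The ring is a six-membered one with one nitrogen, joined to the chain through the carbon opposite that nitrogen. The drawings show no change in the ring. What catches my eye is the other end of the chain. C1 has just two bonds drawn, one to chlorine and one to C6. C6 carries the ring and two hydrogens, and H6 is one of those two.

The reaction as drawn for the first path is `Cl[C:1][CH2:6]c1ccncc1>>Cl/[CH:1]=[CH:6]/c1ccncc1`, and for the second it is `c1cc([CH2:6][C:1][Cl:5])ccn1>>c1cc(/[CH:6]=[CH:1]\[Cl:5])ccn1`. Reading these from left to right, H6 moves from C6 to C1 in the same step. H6-C6 breaks, H6-C1 forms, and C6-C1 rises to a double bond. C1 ends up with chlorine, the former H6 and C6 on it, and C6 keeps the ring and its other hydrogen. Both paths make and break these same bonds as drawn.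

The fork lies in the arrangement of the product. One path gives the E-alkene, `Cl/C=C/c1ccncc1`, with chlorine and ring on opposite sides of the double bond. The other gives the Z-alkene, `Cl/C=C\c1ccncc1`, with the two on the same side. For anyone who makes alkenes these are two separate compounds, and here they come from one shift of one hydrogen.

That leaves several things open. How far have the bonds moved at each transition state? How much energy does each path set free on the way to its alkene? How high is each barrier, and how large is the gap between the two? And does the gap come with any difference in the progress of the changing bonds?

Start with the journey itself. Each path, as drawn, is one step, with one transition state between the reactant and the alkene. To talk about progress along that step a measure is needed, and here the bond orders are of Wiberg's kind, in the IAO basis, at B3LYP-D3(BJ)/def2-SVP. Where does that saddle point stand between the two ends of each path? The transition state is central in both paths.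

Now for the energies, with the terms set out once: energies are given in electronic energy at ωB97M-V/def2-TZVP//B3LYP-D3(BJ)/def2-SVP in the gas phase and a barrier is counted from the reactant at its lowest located minimum, unless something else is named. How much does the step set free overall? The calculation has a reaction energy on the E-alkene path of -60.0 kcal/mol in electronic energy between the reactant and the product, each at its lowest located minimum at ωB97M-V/def2-TZVP//B3LYP-D3(BJ)/def2-SVP in the gas phase. Beside it stands a reaction energy on the Z-alkene path of -59.0 kcal/mol in electronic energy between the reactant and the product, each at its lowest located minimum at ωB97M-V/def2-TZVP//B3LYP-D3(BJ)/def2-SVP in the gas phase.

And the barriers on the two paths? Going from the E-alkene path to the Z-alkene path raises the barrier in electronic energy above the reactant at its lowest located minimum at ωB97M-V/def2-TZVP//B3LYP-D3(BJ)/def2-SVP in the gas phase by 2.1 kcal/mol, from 9.2 kcal/mol to 11.3 kcal/mol. For the choice between the two isomers, the E-alkene path is favoured over the Z-alkene path, of the paths computed.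

Each of the two transition states leads to its own alkene, and H6 is the atom on the move in both. How do the changing bonds compare at these two structures? The two paths are about the same in the mean share of their change in bond order that the two forming and breaking bonds have made, the share of its change in bond order that H6-C1 has made, the share of its change in bond order that H6-C6 has made and the synchronicity, all at the transition state.

One question remains, and it concerns the method behind the numbers. How far does the gap hang on it? The barrier in electronic energy above the reactant at its lowest located minimum at B3LYP-D3(BJ)/def2-SVP in the gas phase on the E-alkene path, 9.6 kcal/mol, is lower than that on the Z-alkene path, 10.8 kcal/mol.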